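Student: people quote "the barrier" of a step as if it were one number, so which number is it for this one?

Tutor: Let us start with the structures, `[CH:5]#[N+:1][S-:4].Fc1ccc([CH:8]=[O:3])cc1>>Fc1ccc([C@H:8]2[CH:5]=[N:1][S:4][O:3]2)cc1`. On the left partner, C5 carries one hydrogen and a triple bond to N1. N1 bears a formal positive charge and is joined to S4, which bears a formal negative charge. On the right partner, C8 is the aldehyde carbon: it carries one hydrogen, a double bond to O3 and a benzene ring with fluorine at the opposite position. Two bonds form, C5-C8 and S4-O3. C8-O3 drops to a single bond, and C5-N1 drops to a double bond. The product holds a five-membered ring.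

The step drawn here, read from left to right, is a 1,3-dipolar cycloaddition of a nitrile sulfide to a carbonyl group. This way round is one of two ways in which these two partners could add; calculation alone does not settle which way such partners take in an experiment.

So what is open? How high does the path climb above the two partners? How does that height move with the kind of energy, and with the method?

We need a convention before any figure: unless something else is named, an energy here is an electronic energy at ωB97M-V/def2-TZVP on geometries from B3LYP-D3(BJ)/def2-SVP in the gas phase and a barrier is counted from the separated molecules. On that footing, the step has a barrier that comes to 17.7 kcal/mol in electronic energy above the separated molecules at ωB97M-V/def2-TZVP//B3LYP-D3(BJ)/def2-SVP in the gas phase.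

Now walk through the kinds of energy. Zero-point energy brings a barrier that comes to 19.1 kcal/mol in electronic energy with zero-point energy above the separated molecules at ωB97M-V/def2-TZVP//B3LYP-D3(BJ)/def2-SVP in the gas phase. Passing to enthalpy, the step shows a barrier that comes to 18.2 kcal/mol in enthalpy above the separated molecules at ωB97M-V/def2-TZVP//B3LYP-D3(BJ)/def2-SVP in the gas phase. Free energy brings a barrier that comes to 30.1 kcal/mol in free energy (harmonic, 1 atm) above the separated molecules at ωB97M-V/def2-TZVP//B3LYP-D3(BJ)/def2-SVP in the gas phase. A treatment of the low modes comes next, with a barrier that comes to 30.8 kcal/mol in free energy (low modes after Grimme, 1 atm) above the separated molecules at ωB97M-V/def2-TZVP//B3LYP-D3(BJ)/def2-SVP in the gas phase.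

The standard state of a free energy for dissolved species is the fixed reference concentration at which each of them is counted. With that reference changed, the calculation arrives at a barrier that comes to 28.2 kcal/mol in free energy (harmonic, 1 M) above the separated molecules at ωB97M-V/def2-TZVP//B3LYP-D3(BJ)/def2-SVP in the gas phase. The low-mode treatment then brings a barrier that comes to 29.0 kcal/mol in free energy (low modes after Grimme, 1 M) above the separated molecules at ωB97M-V/def2-TZVP//B3LYP-D3(BJ)/def2-SVP in the gas phase.

The same walk can be taken at the level of the geometries. There, at B3LYP-D3(BJ)/def2-SVP in the gas phase, enthalpy in place of electronic energy moves the barrier, counted from the separated molecules, by 0.5 kcal/mol: the two values count as about the same. Going the whole way, at B3LYP-D3(BJ)/def2-SVP in the gas phase, free energy (low modes after Grimme, 1 M) in place of electronic energy raises the barrier, counted from the separated molecules, by 11.3 kcal/mol.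

Now hold the structures still and vary the method. The barrier in electronic energy above the separated molecules in the gas phase, always with the saddle point and the minima on both sides as optimised at B3LYP-D3(BJ)/def2-SVP, comes to 13.8 kcal/mol at B3LYP-D3(BJ)/def2-SVP, 11.8 kcal/mol at PBE0-D3(BJ)/def2-SVP, 19.1 kcal/mol at ωB97X-D/def2-TZVP and 17.7 kcal/mol at ωB97M-V/def2-TZVP. Two of those figures can also be read as shifts. Set against B3LYP-D3(BJ)/def2-SVP, PBE0-D3(BJ)/def2-SVP//B3LYP-D3(BJ)/def2-SVP lowers the barrier, counted from the separated molecules, by 2.0 kcal/mol; both barriers are in electronic energy in the gas phase. In the same way, set against B3LYP-D3(BJ)/def2-SVP, ωB97X-D/def2-TZVP//B3LYP-D3(BJ)/def2-SVP raises the barrier, counted from the separated molecules, by 5.3 kcal/mol; both barriers are in electronic energy in the gas phase.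

And where does the step lead? The geometry's own level gives a reaction energy that comes to -7.4 kcal/mol in electronic energy between the minima at the two ends of the path at B3LYP-D3(BJ)/def2-SVP in the gas phase. The path ends with a reaction energy that comes to -20.2 kcal/mol in electronic energy between the minima at the two ends of the path at ωB97M-V/def2-TZVP//B3LYP-D3(BJ)/def2-SVP in the gas phase.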